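`O(C)c1c[c:7]([cH:2]cc1C(C)(C)C)[C:8](=[O:4])[N:3]1[C@H:6]([C@@H](COC)C[C@:5]1([C:1](O)=O)Cn1cccn1)c1sccn1`

A pyrrolidine ring sits at the centre of this molecule, with three other rings hanging from it. C6 holds a thiazole directly, C5 holds a pyrazole through a methylene link and also carries the acid carbon C1, and the ring nitrogen N3 holds a benzene ring through the carbonyl carbon C8. That benzene ring carries a methoxy group and a tertiary butyl group, and the pyrrolidine carbon beside C6 carries a methoxymethyl arm. Here it is: `O(C)c1c[c:7]([cH:2]cc1C(C)(C)C)[C:8](=[O:4])[N:3]1[C@H:6]([C@@H](COC)C[C@:5]1([C:1](O)=O)Cn1cccn1)c1sccn1` The moving part is C8-N3, the link between the carbonyl and the pyrrolidine. What happens here is a turn around the bond from carbon to nitrogen in a tertiary amide. The two neighbours of N3 in the ring are C5 and C6. OrbMol v2 (a neural network potential) produced the energies and coordinates.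

The forecaster worked from a note on the starting form, the drawing and the kind of step, with no number in hand. It reasoned that crowding around N3 already twisted the starting amide and weakened the lone pair donation, while the aryl ring competed weakly for the carbonyl, and both effects took the barrier below that of a simple amide. At the start it placed the bulkier C5 beside the small oxygen O4, with the acid able to reach O4 in an internal hydrogen bond. At the end it saw C5 pressed against the aryl ring and that hydrogen bond lost, and it judged the end moderately above the start. For the saddle point it pictured the amide's electron sharing broken and the nitrogen going pyramidal, with relief of ground-state strain offsetting part of the cost. It also took crowding to push the axis toward a single bond.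

The calculation comes next.

Barriers count from the starting minimum, in gas-phase electronic energy. The path climbs to a saddle point 18.8 kcal/mol above the start. The path began from a single starting conformer. On the barrier the forecaster named 16.0 kcal/mol, which is 2.8 kcal/mol too low. The step ends 6.1 kcal/mol above its start. That leaves 12.7 kcal/mol for the reverse step. The guess of 3.0 kcal/mol for end minus start was 3.1 kcal/mol too low.

The side of O4 is held by C5 in the starting form and by C6 in the final form. At the top of the barrier both groups on N3 lean toward O4, one on each face of the carbonyl plane. At the top of the barrier the dihedral angle O4-C8-N3-C5 comes to 80°; it is about 0° in the starting form and about -165° in the final form. The torsion angle O4-C8-N3-C6 runs from about 180° through -70° at the top of the barrier to about 0°. The starting amide thus comes out essentially flat, so the forecaster was wrong that crowding had already twisted it. C8-N3 is 1.37 Å in the starting form, 1.44 Å at the top of the barrier and 1.37 Å in the final form. The guess for the axis at the saddle point, 1.45 Å, came out 0.01 Å too long. The sum of the three bond angles at N3 goes from 360° in the starting form to about 355° at the top of the barrier and to 358° in the final form. A turn about C5-C1 comes with the motion, and a turn about C8-C7 comes with the motion. The twist about C8-C7 (zero when flat) is about 65° in the starting form, about 10° at the top of the barrier and about 80° in the final form. OrbMol v2 aims to copy ωB97M-V in def2-TZVPD. In the starting form C8-O4 is 1.22 Å, at the top of the barrier 1.21 Å, in the final form 1.22 Å, and C8-C7 is 1.50 Å in the starting form, 1.49 Å at the top of the barrier and 1.50 Å in the final form. Only one of the two ways over the top was calculated.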